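`C[C:3](=O)[O:5]/[C:8](C)=[N:1]/c1ccco1>>C[C:3](=O)[N:1](c1ccco1)[C:8](C)=[O:5]`

`COC/[N:1]=[C:8](\C)[O:5][C:3](C)=O>>COC[N:1]([C:8](C)=[O:5])[C:3](C)=O`

As drawn, from left to right, either reaction is a Mumm rearrangement.

Only the group on N1 differs between the two structures: the 2-furyl member carries a furan ring there, bound through the ring carbon next to the ring oxygen, and the methoxymethyl member carries an open chain, a methylene carbon joined to a methoxy oxygen. The rest of the drawing is shared. Each reactant is an isoimide: C8 bears a methyl group, is double-bonded to N1 and single-bonded to O5, and O5 carries an acetyl group whose carbonyl carbon is C3. The reacting atoms make up a chain of four, N1, C8, O5 and C3, with N1 and C3 at its ends. In both members N1-C3 forms and O5-C3 breaks, and the acetyl group passes from oxygen to nitrogen. C8-O5 rises to a double bond and C8-N1 drops to a single bond. The varied group stands directly on a reacting atom: N1 takes up the new bond and keeps that group. The furan ring atoms and the methoxy oxygen lie further off, and no bond inside either group forms or breaks as drawn. Each product is an imide: N1 bears two acetyl groups, one holding C3 and the other holding C8 and O5, beside the group of its member.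

For either member a barrier is the height above the reactant at its lowest located minimum; which barrier is the lower is said only for gaps over 1.0 kcal/mol; no structure is optimised anew for the other kind of energy: geometries and harmonic frequencies are those of B3LYP-D3(BJ)/def2-SVP; the barriers are given at B3LYP-D3(BJ)/def2-SVP, in the gas phase, all of them; a free energy here means 298.15 K and an ideal gas at 1 atm for every molecule. In electronic energy one finds a barrier of 19.3 kcal/mol for the 2-furyl member and of 16.4 kcal/mol for the methoxymethyl member: the methoxymethyl member has the lower barrier, by 2.9 kcal/mol. The 2-furyl member comes to a barrier of 19.4 kcal/mol in free energy, the methoxymethyl member to one of 17.1 kcal/mol: the two lie 2.3 kcal/mol apart, and the methoxymethyl member has the lower barrier. Between electronic energy and free energy the two barriers move by +0.1 kcal/mol (the 2-furyl member) and +0.7 kcal/mol (the methoxymethyl member); the methoxymethyl member's barrier less the 2-furyl member's makes a gap of -2.9 kcal/mol before the change and of -2.3 kcal/mol after, a move of 0.6 kcal/mol. For the 141 pairs counted in this class, which 117 reactions make up, the same change of the kind of energy moves a barrier by 0.3 kcal/mol in the median and a pair's gap by 0.3 kcal/mol, sizes without sign; eight of ten gaps move by 0.6 kcal/mol or less; among the 74 pairs with a called gap in electronic energy the order is the same in free energy for 69, the other way round for none and too close to call for 5; this pair is among those counted. Should a further pair of this class come up, what the gap is in electronic energy serves as the estimate in free energy, and eight of ten stay within 0.6 kcal/mol of that; a barrier's own median move, 0.3 kcal/mol, does not exceed a gap's 0.3 kcal/mol; these numbers are on the change of the kind of energy alone, not on how true the harmonic treatment is. For this pair the gap's move is 0.6 kcal/mol: within the 0.6 kcal/mol that covers eight cases of ten; the order of the two holds, with the methoxymethyl member the lower in electronic energy as in free energy.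

How often such an estimate holds was counted on some computed cases of the class; for further cases it may hold less often.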